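A: The forecaster saw the drawing and nothing of the calculation: `CS[C:8]1=[CH:6][C@@H:2]2[C:3](=O)[O:11][C@H:9]1[C:4](Cl)=[CH:5]2>>O=[C:3]=[O:11].CS[c:8]1[cH:9][c:4](Cl)[cH:5][cH:2][cH:6]1`. It knew which bonds change, the level and the medium, and it had no number at all.

B: What is the step, as drawn?

A: The step drawn here, read from left to right, is a retro-Diels-Alder loss of carbon dioxide from the bicyclic adduct of a 2-pyrone and an alkyne.

B: Then read the reactant for me, atom by atom.

A: C2 and C9 are the bridgeheads. Three bridges join them: C6 and C8 with a double bond between them, C5 and C4 with a double bond between them, and C3 and O11 with the carbonyl group on C3. C8 carries the methylthio group and C4 carries the chlorine.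

B: And which bonds go?

A: Two bonds break, C2-C3 and C9-O11. C3 keeps its carbonyl oxygen and O11, and that three-atom unit leaves as carbon dioxide.

B: Which atoms hold the ring once the bridge has gone?

A: C2, C5, C4, C9, C8 and C6, six carbons in a benzene ring. C8 and C4 are both bonded to C9, so the methylthio group and the chlorine end up separated by one ring carbon. C2, C5, C6 and C9 each carry a hydrogen on both sides of the arrow.

B: What did the forecaster make of the driving force?

A: It reasoned that the new benzene ring and the free carbon dioxide would make the step strongly exothermic. The forecaster concluded that the transition state should be early and that both breaking bonds should be only moderately stretched.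

B: How did it weigh the two bonds against each other?

A: The forecaster judged the carbon-oxygen bond to be the weaker and more polarizable one. It reasoned that the methylthio group on C8 would help the rupture at C9, but that is probably mistaken, since the sulfur donates by resonance to C6 and not to C9. It expected C9-O11 to be noticeably longer than C2-C3 at the transition state.

B: And the height of the barrier?

A: The forecaster reasoned that adducts of this kind would lose carbon dioxide under gentle heating. It thought that the forming ring would already ease the transition state. It expected the methylthio group to lower the barrier somewhat.

B: Now the calculation. Start with the geometry of the bridge.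

A: The bridge begins with C2-C3 measuring 1.55 Å at the reactant end of the path and C9-O11 measuring 1.45 Å. Next comes C2-C3 measuring 1.76 Å at the transition state. The forecast of 2.10 Å for C2-C3 was 0.34 Å too long.

B: And the carbon-oxygen bond?

A: For that bond the calculation has C9-O11 measuring 1.91 Å. The forecast of 2.25 Å for C9-O11 was 0.34 Å too long.

B: Lengths are one measure. What about the bonding itself?

A: By bond order is meant the Wiberg bond order in the IAO basis, by charge the IAO charge, at B3LYP-D3(BJ)/def2-SVP. The bond order of C2-C3 at the transition state, 0.63, is larger than that of C9-O11, 0.46.

B: What is happening in the ring and in the leaving unit at that point?

A: The two drawn double bonds of the ring stand at a C5-C4 bond order of 1.66 at the transition state and a C6-C8 bond order of 1.65. Around C2 the ring has a C2-C5 bond order of 1.10 and a C2-C6 bond order of 1.11. Around C9 it has a C4-C9 bond order of 1.15 and a C9-C8 bond order of 1.14. The leaving unit shows an O11-C3 bond order of 1.41.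

B: How far along their way are the two breaking bonds?

A: C2-C3 has covered 30% of the way to its product bond order, and C9-O11 has covered 49% of the way to its product bond order. On average the two breaking bonds stand at 40% of their change in bond order. The blind forecast that the transition state would be early holds: this is an early transition state.

B: Is there any intermediate between the two ends?

A: The path has a single stage.

B: Then the energies, please.

A: The level is ωB97X-D/def2-SVP//B3LYP-D3(BJ)/def2-SVP in the gas phase and the energies are given in electronic energy, unless something else is named; a barrier is counted from the minimum at the reactant end of the path. From end to end the step has a -50.4 kcal/mol reaction energy in electronic energy between the minima at the two ends of the path at ωB97X-D/def2-SVP//B3LYP-D3(BJ)/def2-SVP in the gas phase. Reaching the transition state costs a 21.7 kcal/mol barrier in electronic energy above the minimum at the reactant end of the path at ωB97X-D/def2-SVP//B3LYP-D3(BJ)/def2-SVP in the gas phase. The blind forecast of 27.0 kcal/mol for the barrier in electronic energy above the minimum at the reactant end of the path at ωB97X-D/def2-SVP//B3LYP-D3(BJ)/def2-SVP in the gas phase was 5.3 kcal/mol too high.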